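At the reactant end of the path stands an open chain, and the case under discussion starts from it: `FC(F)(F)[C:6](=[CH2:8])[N-:9][N+:7]#[C:3]C1CCC1>>FC(F)(F)[C:6]1=[N:9][N:7]=[C:3](C2CCC2)[CH2:8]1`. As drawn, from left to right, this step is a 1,5-electrocyclisation of an N-vinyl nitrile imine. Read along the chain on the left of the arrow, the atoms come in a clear sequence. C8 is a terminal methylene carbon, joined by a double bond to C6. C6 carries the trifluoromethyl group and is also bonded to N9, which bears a formal negative charge. N9 is bonded to N7, which bears a formal positive charge. N7 is joined by a triple bond to C3, and C3 carries the cyclobutyl ring.

The right of the arrow holds a neutral molecule with a five-membered ring. The new bond is C3-C8, which joins the two ends of the chain. C6-C8 drops to a single bond, and N9-C6 rises to a double bond. C3-N7 is drawn triple on the left and double on the right. The trifluoromethyl group and the cyclobutyl ring are drawn alike on both sides. The discussion stays with this one path of this one molecule, and it claims nothing beyond that path.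

Two conventions apply from here on. Throughout, bond orders are Wiberg bond orders in the IAO basis. For the energies, energies are given in electronic energy at B3LYP-D3(BJ)/def2-SVP in the gas phase and a barrier is counted from the minimum at the reactant end of the path, unless something else is named. Along the path the bonds change in one stage.

Where does the transition state lie? The transition state is reached at 33% of the stretch of the path in which the bonds change. The atoms to look at along the way are C3 and C8, the two ends of the chain. Once 33% of the stretch of the path in which the bonds change lies behind, the electronic energy at B3LYP-D3(BJ)/def2-SVP in the gas phase has come to 19.5 kcal/mol above the minimum at the reactant end of the path; C3-C8 measures 2.36 Å (bond order 0.34).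

How high is the barrier? The climb comes out as a barrier that comes to 19.5 kcal/mol in electronic energy above the minimum at the reactant end of the path at B3LYP-D3(BJ)/def2-SVP in the gas phase. Right beside it stands a barrier that comes to 16.6 kcal/mol in electronic energy above the minimum at the reactant end of the path at ωB97M-V/def2-TZVP//B3LYP-D3(BJ)/def2-SVP in the gas phase.

How far has the bond change come at the saddle point? Judged by how far the bond change has come at the transition state, 28% (under 40% early, over 60% late), the transition state is early; the per cent of the stretch says where it lies on the way, which is another measure.

At what point of the stretch has the new bond made half of its change? C3-C8 has made half of its change by 49% of the stretch of the path in which the bonds change.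

Once more the atoms to look at are C3 and C8. Once 98% of the stretch of the path in which the bonds change lies behind, the electronic energy at B3LYP-D3(BJ)/def2-SVP in the gas phase has come to 18.8 kcal/mol below the minimum at the reactant end of the path; C3-C8 measures 1.66 Å (bond order 0.96). At 98% of that stretch the path is not yet at its end: the energy there lies 16.9 kcal/mol above the minimum at the product end of the path. The step as drawn carries a -35.7 kcal/mol reaction energy in electronic energy between the minima at the two ends of the path at B3LYP-D3(BJ)/def2-SVP in the gas phase. With the geometries unchanged, a better level, ωB97M-V/def2-TZVP, gives this step a reaction energy of -45.9 kcal/mol.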